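Which bonds have to be made and broken in `FC(F)(F)O[c:5]1nc[cH:3][n:8][n:1]1.CC(C)(OC(F)(F)F)[C:2]#[CH:7]>>CC(C)(OC(F)(F)F)[c:2]1[cH:3]cn[c:5](OC(F)(F)F)[cH:7]1.[N:8]#[N:1]`? C5-C7 forms, C3-C2 forms, C5-N1 breaks and N8-C3 breaks, and N1 and N8 leave as dinitrogen. Partner A is `FC(F)(F)O[c:5]1nc[cH:3][n:8][n:1]1`, which bears N1, C3, C5 and N8, and partner B is `[CH:7]#[C:2]C(C)(C)OC(F)(F)F`, which bears C2 and C7.

The step drawn here, read from left to right, is a Diels-Alder reaction of a triazine or pyridazine with an alkyne in which dinitrogen leaves in the same kinetic step. From the saddle point the path followed at this level leads down to the aromatic ring and dinitrogen and passes the bicyclic adduct's geometry without stopping at a minimum.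

Now look at what sits on the reacting atoms. In partner A, C5 carries a trifluoromethoxy group and C3 carries a hydrogen. In partner B, C7 carries a hydrogen, and C2 carries a carbon with two methyl groups and a second trifluoromethoxy group. So C5-C7 joins the substituted ring carbon to the hydrogen-bearing alkyne end, and C3-C2 joins the hydrogen-bearing ring carbon to the substituted alkyne end. Do those two new bonds develop at the same pace? And do the breaking bonds keep pace with them?

Go to the saddle point. The optimised structure has 2.14 Å for C5-C7 and 2.16 Å for C3-C2 and 1.38 Å for C5-N1 and 1.38 Å for N8-C3 at the transition state. For comparison, the starting ring has a C5-N1 distance of 1.33 Å at the reactant end of the path and an N8-C3 distance of 1.33 Å.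

To follow the bonds, you need a measure: the bond orders are of Wiberg's kind, in the IAO basis, at B3LYP-D3(BJ)/def2-SVP. Take the two new bonds: the bond order of C5-C7 at the transition state, 0.34, and that of C3-C2, 0.34, are about the same. At the transition state, C5-C7 and C3-C2 are about equally far along, and at the transition state, N8-C3 and C5-N1 are about equally far along. What happens along the whole path? Along the path C5-C7 and C3-C2 change together, and along the path C5-N1 and N8-C3 change together. Across the two pairs, along the path C5-N1 lags behind C5-C7.

Where between reactant and product does the saddle point lie? The transition state is early, and the four forming and breaking bonds have made 20% of their change in bond order on average at the transition state. The path runs in two stages through a single transition state, with no minimum between them.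

What moves as the system crosses? The calculation has a single imaginary frequency of 515i cm-1. In that mode, C5-C7 makes up 52% of the stretching of the four forming and breaking bonds in the imaginary mode, and C3-C2 makes up 44% of the stretching of the four forming and breaking bonds in the imaginary mode.

Which pair of frontier orbitals lies closer? Compare the two gaps: the gap from the HOMO of partner B to the LUMO of partner A at B3LYP-D3(BJ)/def2-SVP, 5.1 eV, is smaller than the gap from the HOMO of partner A to the LUMO of partner B at B3LYP-D3(BJ)/def2-SVP, 7.4 eV.

How high is the climb? The level is ωB97M-V/def2-TZVP//B3LYP-D3(BJ)/def2-SVP in the gas phase, the energies are given in electronic energy and a barrier is counted from the separated molecules, unless something else is named. The step has a barrier that comes to 20.4 kcal/mol in electronic energy above the separated molecules at ωB97M-V/def2-TZVP//B3LYP-D3(BJ)/def2-SVP in the gas phase.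

What does it cost to bend each partner into shape? The electronic distortion energy of partner A at B3LYP-D3(BJ)/def2-SVP in the gas phase, 22.9 kcal/mol, is larger than that of partner B, 13.3 kcal/mol. The 22.9 kcal/mol of electronic energy to distort partner A, the 13.3 kcal/mol of electronic energy to distort partner B and the electronic interaction energy of -20.0 kcal/mol between them add up to the barrier of 16.2 kcal/mol in electronic energy above the separated molecules at B3LYP-D3(BJ)/def2-SVP in the gas phase.

And where does the step end? The step ends with a -105.0 kcal/mol reaction energy in electronic energy between the separate, relaxed molecules of the two sides at ωB97M-V/def2-TZVP//B3LYP-D3(BJ)/def2-SVP in the gas phase.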